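I start from the reaction as drawn: `C/[N:4]=[C:6](\O)O[CH2:8][C:3]#N>>C[N:4]([C:3]#N)[C@:6]1(O)O[CH2:8]1`. The forecaster thought at once of a skeletal reorganization of an imidate with a cyanomethyl group on its ester oxygen.

I read the bonds for myself. C8-C3 breaks. C8-C6 forms, and a three-membered ring closes through the ester oxygen. N4-C3 forms. The cyano group moves from C8 to N4. C6-N4 drops to a single bond. In the drawn product, C6 carries a hydroxy group and N4 and belongs to the ring. That is the whole change, and I commit to that reading.

Now the forecaster's line, step by step. It reasoned that nothing here would be a facile, well-aligned pericyclic motion. The forecaster judged C8-C3 to be a strong carbon-carbon single bond. It expected the nitrile carbon to be poorly stabilized as a leaving fragment. It thought the lone pair on N4 would have to reach a linear carbon poorly placed for attack. It expected the new ring to be costly to build on a carbon that would be giving up its double bond. The forecaster reasoned that the product would be clearly less stable than the conjugated reactant. It inferred that the step should be endothermic. It expected the transition state to resemble the product, with C8-C3 largely broken, and it expected C8-C6 and N4-C3 to have come a long way. The forecaster guessed one number for the barrier. It guessed a distance for the breaking C8-C3 and a distance for the forming N4-C3. It concluded that the transition state would be late.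

Now I turn to the calculation. One convention comes with it: the level is ωB97M-V/def2-TZVP//B3LYP-D3(BJ)/def2-SVP in the gas phase and the energies are given in electronic energy, unless something else is named; a barrier is counted from the minimum at the reactant end of the path. How high is the climb? The calculation gives a barrier of 84.4 kcal/mol in electronic energy above the minimum at the reactant end of the path at ωB97M-V/def2-TZVP//B3LYP-D3(BJ)/def2-SVP in the gas phase. The blind forecast of 70.0 kcal/mol for the barrier in electronic energy above the minimum at the reactant end of the path at ωB97M-V/def2-TZVP//B3LYP-D3(BJ)/def2-SVP in the gas phase was 14.4 kcal/mol too low. Next comes a reaction energy in electronic energy between the minima at the two ends of the path at ωB97M-V/def2-TZVP//B3LYP-D3(BJ)/def2-SVP in the gas phase that comes to 23.9 kcal/mol.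

That settles the energies, so I move to the saddle point itself. The calculation locates a transition state with a single imaginary frequency of 555i cm-1, and the path has a single stage. What moves in that mode? Of the stretching of the three forming and breaking bonds in the imaginary mode, C8-C6 makes up 54%. Of the stretching of the three forming and breaking bonds in the imaginary mode, C8-C3 makes up 44%. For the bond to nitrogen, of the stretching of the three forming and breaking bonds in the imaginary mode, N4-C3 makes up 3%.

Now the distances, one bond at a time. The cyano carbon starts out on the methylene carbon, with a C8-C3 distance of 1.47 Å at the reactant end of the path. The optimised saddle structure has a C8-C3 distance of 2.35 Å at the transition state. The forecast of 2.20 Å for C8-C3 was 0.15 Å too short, which counts as a hit.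

Then the bond to nitrogen. The computed path ends with an N4-C3 distance of 1.33 Å at the product end of the path and passes through an N4-C3 distance of 1.37 Å at the transition state. The forecast of 1.80 Å for N4-C3 was 0.43 Å too long.

Then the ring closure. Here the path ends with a C8-C6 distance of 1.46 Å at the product end of the path and passes through a C8-C6 distance of 2.02 Å at the transition state.

Distances alone leave me short of a judgement on the whole structure, so I need electrons. The charges are IAO charges and the bond orders are of Wiberg's kind, in the IAO basis, at B3LYP-D3(BJ)/def2-SVP. I compare each atom with itself. On the methylene carbon I set a charge of -0.07 e on C8 at the reactant end of the path beside a charge of -0.35 e on C8 at the transition state. On the nitrogen I set a charge of -0.38 e on N4 at the reactant end of the path beside a charge of -0.15 e on N4 at the transition state.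

Now the bonds themselves. The transition state has C8-C6 with a bond order of 0.31, N4-C3 with a bond order of 1.08 and C8-C3 with a bond order of 0.19. The old double bond stands as C6-N4 with a bond order of 1.16.

Last, I ask how far each bond has come. C8-C6 has made 32% of its change in bond order. This bond has not come as far as the forecaster expected. For the bond to nitrogen, N4-C3 has made 91% of its change in bond order. C8-C3 has made 82% of its change in bond order. Over all three, the three forming and breaking bonds have made 69% of their change in bond order on average. On the look of the transition state, the blind forecast that the transition state would be late holds: this is a late transition state.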